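`C[C:4]([CH:8]=[CH2:9])=[CH2:6].C1CC[C:3](=[S:7])C1`

No bond has to be broken and two have to be made, C6-C3 and C9-S7, in the reaction `C[C:4]([CH:8]=[CH2:9])=[CH2:6].C1CC[C:3](=[S:7])C1>>C[C:4]1=[CH:8][CH2:9][S:7][C:3]2(CCCC2)[CH2:6]1`. The step drawn here, read from left to right, is a hetero-Diels-Alder reaction of a diene with a thiocarbonyl compound. The diene `[CH2:9]=[CH:8][C:4](=[CH2:6])C` is a chain of four carbons, C6, C4, C8 and C9, and its two double bonds are C6-C4 and C8-C9. C6 and C9 are its methylene ends, C4 bears a methyl group and C8 bears one hydrogen. The thiocarbonyl compound `[S:7]=[C:3]1CCCC1` carries its carbon-sulfur double bond, C3-S7, on a five-membered ring of carbons; C3 bears two ring methylene groups, and S7 bears nothing further. C6 attaches to C3, and C9 attaches to S7. C3-S7, C6-C4 and C8-C9 each drops to a single bond, and C4-C8 rises to a double bond. The product `C[C:4]1=[CH:8][CH2:9][S:7][C:3]2(CCCC2)[CH2:6]1` holds a new six-membered ring with one sulfur atom in it. S7 now bears C3 and C9, and C3 is a spiro carbon shared by the new ring and the five-membered ring. One level throughout, B3LYP-D3(BJ)/def2-SVP, gas phase, geometries and harmonic frequencies included; in this class two molecules meet at the saddle point; each barrier is taken from the separated molecules. Vibrations keep half a quantum each even at absolute zero: the zero-point energy; its change on the way to the saddle point goes into the barrier. This step shows 9.9 kcal/mol as electronic barrier and 11.3 kcal/mol with zero-point energy, hence a correction of +1.4 kcal/mol. Counted over 148 of the class's steps, the correction has a median of +1.4 kcal/mol; the middle four fifths reach from +0.9 kcal/mol to +1.8 kcal/mol; the step told here lies inside that range. With 1.4 kcal/mol added, the electronic barrier met the barrier with zero-point energy within 0.5 kcal/mol in at least four of five counted steps; the same serves for a further step of the class. Here: 9.9 kcal/mol plus 1.4 kcal/mol makes 11.3 kcal/mol, against 11.3 kcal/mol computed: 0.0 kcal/mol apart, inside the margin.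

How often such an estimate holds was counted on some computed cases of the class; for further cases it may hold less often.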